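What actually changes in `c1csc([C:2]#[CH:8])c1.C[B:1](C)[Cl:6]>>C[B:1](C)/[C:2](c1cccs1)=[CH:8]\[Cl:6]`, and how high is the barrier?

Two bonds have to be made, C2-B1 and C8-Cl6, and one has to be broken, B1-Cl6. As drawn, from left to right, this step is a haloboration of an alkyne, boron and the halogen adding to one side over four centres. Let us take the two molecules one at a time. The alkyne, `[CH:8]#[C:2]c1cccs1`, is a terminal alkyne carried on a thiophene ring, a five-membered ring of one sulfur and four carbons. C2 is the alkyne carbon joined directly to that ring, at the ring carbon next to sulfur, and C8 is the alkyne end, bearing one hydrogen. C2 and C8 are joined by a triple bond. The other molecule, `C[B:1](C)[Cl:6]`, is chlorodimethylborane: B1 carries two methyl groups and Cl6, and as drawn it has three neighbours and no formal charge. In the product, `C[B:1](C)/[C:2](=[CH:8]\[Cl:6])c1cccs1`, C2-C8 is a double bond. C2 now bears B1 and the thiophene ring, C8 bears Cl6 and its hydrogen, and B1 and Cl6 stand on the same side of that double bond.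

Barriers from the separated molecules, in electronic energy, in the gas phase, on geometries optimised at B3LYP-D3(BJ)/def2-SVP. The barrier of this step: 22.6 kcal/mol at M06-2X/def2-TZVP; 20.6 kcal/mol at ωB97M-V/def2-TZVP; the move, -2.0 kcal/mol. Its class, 53 steps computed alike, has a median of -2.4 kcal/mol for that change, with eight of ten from -3.1 kcal/mol to -1.9 kcal/mol: this step lies inside that span. For a next step computed alike expect the barrier at ωB97M-V/def2-TZVP within 0.7 kcal/mol of its barrier at M06-2X/def2-TZVP plus the class's median: it held in eight of ten or more of these steps. This step itself: 22.6 kcal/mol at M06-2X/def2-TZVP against 20.6 kcal/mol at ωB97M-V/def2-TZVP, 2.0 kcal/mol apart; with the median added 20.2 kcal/mol, 0.4 kcal/mol apart: within the allowance. This step does not belong to the 53 steps counted.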